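Which bonds have to be made and broken in `F[C:3]F.CC[CH:8]=[C:7](C)C>>CC[C@H:8]1[C:3](F)(F)[C:7]1(C)C`?

As drawn, from left to right, this step is an addition of a singlet carbene to an alkene (cyclopropanation). Two bonds have to be made, and C3 is an end of both: C3-C8 and C3-C7 are new on the product side. C8-C7 drops to a single bond. As drawn, no bond between two atoms is lost outright.

Now take the molecules one at a time. On the left stands difluorocarbene, `F[C:3]F`, whose carbon C3 carries two fluorine atoms and has no bond to another carbon. Beside it stands the alkene `CC[CH:8]=[C:7](C)C`, an open chain with a double bond between C8 and C7. At C8 sit an ethyl group and a hydrogen atom, and at C7 sit two methyl groups.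

On the right stands a single molecule, `CC[C@@H:8]1[C:7](C)(C)[C:3]1(F)F`, a substituted cyclopropane with a three-membered ring. In this drawing C8 has a defined configuration.

Geometries, harmonic frequencies and energies are all computed at B3LYP-D3(BJ)/def2-SVP in the gas phase; a reaction energy here is the product side's energy less the reactant side's, taken between the separate, relaxed molecules of the two sides; the class is one in which two molecules become one; 298.15 K, every species an ideal gas at 1 atm. This step's reaction energy is -56.3 kcal/mol in electronic energy and -39.3 kcal/mol in free energy: a correction of +17.0 kcal/mol. The entropy term alone comes to +13.9 kcal/mol: the product is one molecule where two moved and turned freely, and that motion is now vibration; the remaining +3.1 kcal/mol of the correction comes from zero-point energy and thermal enthalpy. Over all 22,021 computed steps in which two molecules become one, whatever their class, none larger than 28 non-hydrogen atoms, the correction has a median of +18.1 kcal/mol, and four in five lie between +16.1 kcal/mol and +19.7 kcal/mol; without a class to go by, the estimate is the electronic reaction energy plus 18.1 kcal/mol, give or take 2.0 kcal/mol. That count is mostly of cycloadditions, though, and a whole class of any kind can lie outside its margin, often at about 15 kcal/mol. The 134 steps counted for this class have their median correction at +16.7 kcal/mol, and four in five of the corrections lie between +16.1 kcal/mol and +17.2 kcal/mol; this step lies inside that range. The class's rule gives a further step's reaction energy in free energy as its electronic reaction energy plus 16.7 kcal/mol, give or take 0.6 kcal/mol (how far that range reaches from its median); neither margin says how accurate a reaction energy is at this level: each measures the spread of the correction. On this step the coarser rule gives -38.2 kcal/mol against -39.3 kcal/mol computed: 1.1 kcal/mol apart, inside the coarser rule's margin of 2.0 kcal/mol. By the class's median, -56.3 kcal/mol plus 16.7 kcal/mol, the estimate for this step is -39.6 kcal/mol: a gap of 0.3 kcal/mol to the computed -39.3 kcal/mol, inside the class's margin of 0.6 kcal/mol; of the two the class's rule lands nearer.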